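The groups at the reacting atoms can be read from the reaction as drawn, `CC(C)(C)[C:7]#[N+:3][N-:6]C.Cl[C:9]#[CH:2]>>CC(C)(C)[c:7]1[n:3][n:6](C)[cH:2][c:9]1Cl`. The step drawn here, read from left to right, is a 1,3-dipolar cycloaddition of a nitrile imine to an alkyne.

The nitrile imine `CC(C)(C)[C:7]#[N+:3][N-:6]C` is a chain of three reacting atoms, C7, N3 and N6. C7 is joined to N3 by a triple bond, and N3 is joined to N6 by a single bond. The formal charges stand on the two nitrogens, the plus on N3 and the minus on N6. C7 carries a tert-butyl group, so a quaternary carbon stands directly next to this reacting carbon. N6 carries a methyl group, and N3, the central atom of the chain, bears no substituent at all. The alkyne `Cl[C:9]#[CH:2]` has two carbons, C9 and C2, joined by a triple bond, and its two ends differ: C9 carries a chlorine atom and C2 a hydrogen atom.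

Each end of the chain meets one end of the alkyne. C7-C9 forms between the carbon with the tert-butyl group and the carbon with the chlorine. N6-C2 forms between the nitrogen with the methyl group and the carbon with the hydrogen. These are the two bonds that form, and no bond breaks in the structures as drawn. C7-N3 and C9-C2, each a triple bond in its reactant, become bonds of a ring. The product `C[n:6]1[cH:2][c:9](Cl)[c:7](C(C)(C)C)[n:3]1` has a new five-membered ring and carries no formal charges; C7 now bears the tert-butyl group beside the chlorine on C9.

Both barriers are electronic energies in the gas phase, counted from the separated molecules, on geometries from B3LYP-D3(BJ)/def2-SVP. This step's barrier reads 9.7 kcal/mol at B3LYP/def2-SVP and 2.6 kcal/mol at B3LYP-D3(BJ)/def2-SVP, a move by -7.1 kcal/mol. The 103 steps of its class computed alike show -5.8 kcal/mol in the median for that change, eight of ten between -7.5 kcal/mol and -4.8 kcal/mol: this step lies inside that span. A next step of this class computed alike: its barrier at B3LYP/def2-SVP plus the class's median, give or take 1.7 kcal/mol, is what to expect at B3LYP-D3(BJ)/def2-SVP: it held in eight of ten or more of these steps. This step's own sum, 3.9 kcal/mol, misses its barrier at B3LYP-D3(BJ)/def2-SVP by 1.3 kcal/mol: within the allowance; with nothing added the two barriers lie 7.1 kcal/mol apart; this step is one of the 103 steps counted.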